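Note to self on this ring closure. Groups on the reacting atoms, as drawn in `C[c:1]1[c:5](N)[c:2](O)[nH][cH:9]1>>C[C:1]1=[C:5](N)[C:2]2(O)N[CH:9]12`: a hydroxyl group on C2, an amino group on C5, a methyl group on C1 and one hydrogen on C9.

The class of this step gathers steps that start from one molecule, drawn from two public data sets and recomputed alike, in each of which, as here, a carbon-carbon bond forms, an aromatic carbon-carbon bond becomes a double bond, two aromatic carbon-carbon bonds become single bonds and two aromatic carbon-nitrogen bonds become single bonds. The class takes in which changing bonds share an atom and leaves out all else in a structure; in size the members go up to 9 non-hydrogen atoms.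

The reactant is a pyrrole: a five-membered ring of four carbons and one nitrogen, with a hydrogen on that nitrogen. Going round from the nitrogen, the ring runs C2, C5, C1, C9 and back to the nitrogen. C2 and C9 are the two neighbours of the nitrogen, and in the drawing they share no bond. Exactly one bond forms here: C2-C9, straight across the ring. The other three changes lie along the carbon side of the ring, in bonds drawn aromatic: C2-C5 drops to a single bond, C5-C1 rises to a double bond, and C1-C9 drops to a single bond. The product is bicyclic: a three-membered ring holding the nitrogen shares an edge with a four-membered ring of carbons. C2 now bears the hydroxyl group, the nitrogen and two carbons; C9 bears its hydrogen, the nitrogen and two carbons. The amino and methyl groups now stand on the two ends of the double bond.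

Barriers from the minimum at the reactant end of the path, in electronic energy, in the gas phase, on geometries optimised at B3LYP-D3(BJ)/def2-SVP. -3.0 kcal/mol: by so much this step's barrier moves from B3LYP-D3(BJ)/def2-SVP, 96.0 kcal/mol, to ωB97M-V/def2-TZVP, 93.0 kcal/mol. In its class, 60 steps computed alike, the same change comes to -2.7 kcal/mol in the median and to between -3.5 kcal/mol and -1.8 kcal/mol in eight of ten: this step lies inside that span. For a next step of this class computed alike, add the class's median to its barrier at B3LYP-D3(BJ)/def2-SVP and allow 0.9 kcal/mol either way for the barrier at ωB97M-V/def2-TZVP: the sum lay that near in eight of ten or more of the steps counted. Taken as it is, this step's barrier at B3LYP-D3(BJ)/def2-SVP misses the one at ωB97M-V/def2-TZVP by 3.0 kcal/mol; the class's median added gives a sum of 93.3 kcal/mol, 0.3 kcal/mol away: within the allowance. This step belongs to the 60 steps counted.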